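`O=C1CC[N+:6](=[CH2:8])[N-:5]1.C1CC1[CH:4]=[CH2:2]>>O=C1CC[N:6]2[CH2:8][CH2:2][C@H:4](C3CC3)[N:5]12`

`O=C1CC[N+:6](=[CH2:8])[N-:5]1.COC(=O)O[CH:4]=[CH2:2]>>COC(=O)O[C@H:4]1[N:5]2C(=O)CC[N:6]2[CH2:8][CH2:2]1`

As drawn, from left to right, either reaction is a 1,3-dipolar cycloaddition of an azomethine imine to an alkene.

A single group on C4 of the alkene distinguishes the two reactions: the cyclopropyl member carries a three-membered carbon ring there, and the methoxycarbonyloxy member carries a methoxycarbonyloxy group, attached to C4 through an oxygen atom. The other partner is the same molecule in both. It is a five-membered ring made up of N5, N6, two methylene carbons and a carbonyl carbon. N5 is bonded to the carbonyl carbon and bears a formal negative charge, while N6 bears a formal positive charge and is double-bonded to C8, a methylene carbon outside the ring. In each alkene, C2 is a terminal methylene carbon and C4 bears one hydrogen besides the group. Two bonds form in both reactions. C8-C2 joins the two methylene ends, and N5-C4 forms at the very carbon that bears the changed group, with C2 next to it. C8-N6 drops to a single bond, C2-C4 drops to a single bond, and no bond breaks. Each product is neutral and has two five-membered rings sharing N5 and N6: the original ring and a new one of N5, N6, C8, C2 and C4.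

Every barrier below is an electronic energy in the gas phase; one set of geometries, from B3LYP-D3(BJ)/def2-SVP, serves both levels; gaps of 1.0 kcal/mol or less are left uncalled; both members' barriers are counted from the separated molecules. At B3LYP-D3(BJ)/def2-SVP the calculation gives 2.1 kcal/mol for the cyclopropyl member and 2.1 kcal/mol for the methoxycarbonyloxy member, alike to the tenth and so too close to call. The barriers at B3LYP-D3(BJ)/def2-TZVP are 7.0 kcal/mol for the cyclopropyl member and 9.2 kcal/mol for the methoxycarbonyloxy member: the two lie 2.2 kcal/mol apart, and the cyclopropyl member has the lower barrier. Going from B3LYP-D3(BJ)/def2-SVP to B3LYP-D3(BJ)/def2-TZVP, the barrier of the cyclopropyl member moves by +4.9 kcal/mol, that of the methoxycarbonyloxy member by +7.1 kcal/mol; the methoxycarbonyloxy member's barrier less the cyclopropyl member's makes a gap of 0.0 kcal/mol before the change and of +2.2 kcal/mol after, a move of 2.2 kcal/mol. Over 66 counted pairs, made of 96 reactions of this class, the same change of level moves a barrier by 4.6 kcal/mol in the median and a pair's gap by 0.4 kcal/mol, sizes without sign; eight of ten gaps move by 0.7 kcal/mol or less; of the 42 pairs whose gap is called at B3LYP-D3(BJ)/def2-SVP, the order at B3LYP-D3(BJ)/def2-TZVP is the same in 38, the reverse in none and too close to call in 4; the count takes in this pair too. Where a further pair of the class comes in, carry the gap over from B3LYP-D3(BJ)/def2-SVP to B3LYP-D3(BJ)/def2-TZVP unchanged and allow 0.7 kcal/mol, which covers eight cases of ten; a single barrier is another matter: its median move, 4.6 kcal/mol, is at least twice the gap's, 0.4 kcal/mol; the 0.7 kcal/mol comes from the spread of the gaps' moves and says nothing of the error of either level. Worked on this pair: a move of 2.2 kcal/mol, beyond the allowance of 0.7 kcal/mol; at B3LYP-D3(BJ)/def2-SVP the two are too close to call; at B3LYP-D3(BJ)/def2-TZVP the cyclopropyl member has the lower barrier.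

How often such an estimate holds was counted on some computed cases of the class; for further cases it may hold less often.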